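`c1ccc([N-:1][N+:6]#[CH:2])cc1.C[CH:9]=[CH2:5]>>C[C@H:9]1[CH:2]=[N:6][N:1](c2ccccc2)[CH2:5]1`

`c1ccc([N-:1][N+:6]#[CH:2])cc1.CO[CH:9]=[CH2:5]>>CO[C@@H:9]1[CH:2]=[N:6][N:1](c2ccccc2)[CH2:5]1`

As drawn, from left to right, either reaction is a 1,3-dipolar cycloaddition of a nitrile imine to an alkene.

The two structures differ in one group: the substituent on C9 of the alkene is a methyl group in the methyl member and a methoxy group, attached through its oxygen, in the methoxy member. That group sits on a reacting atom: C9 is an end of the new bond C2-C9. The alkene is propene in the methyl member and methyl vinyl ether in the methoxy member; in each, C9-C5 is the double bond and C5 is a methylene end bearing no substituent. The other reactant is the same in both members: a nitrile imine whose chain runs C2, N6, N1, with a hydrogen on C2, a phenyl group on N1, a formal positive charge on N6 and a formal negative charge on N1. Two bonds form, C2-C9 and N1-C5, and none breaks. C9-C5 drops to a single bond, and C2-N6, drawn triple in the reactant, is drawn double in the product. Each product is an uncharged five-membered ring of N1, N6, C2, C9 and C5, with the phenyl group on N1 and a stereocentre at C9 that carries the methyl group or the methoxy group.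

The barriers are told in electronic energy, in the gas phase; a barrier means, for both members, the height above the separated molecules; two barriers that lie 1.0 kcal/mol or less apart count as too close to call; no structure is optimised anew for either level: the geometries are those of B3LYP-D3(BJ)/def2-SVP.

At M06-2X/def2-TZVP the barrier is 9.6 kcal/mol for the methyl member and 12.1 kcal/mol for the methoxy member; between the two lies a gap of 2.5 kcal/mol, the methyl member being the lower.

At ωB97M-V/def2-TZVP one finds a barrier of 8.2 kcal/mol for the methyl member and of 10.8 kcal/mol for the methoxy member, a gap of 2.6 kcal/mol with the methyl member as the lower.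

The methyl member's barrier moves by -1.4 kcal/mol from M06-2X/def2-TZVP to ωB97M-V/def2-TZVP, the methoxy member's by -1.3 kcal/mol; with its sign, as the methoxy member's barrier less the methyl member's, the gap reads +2.5 kcal/mol and then +2.6 kcal/mol: a move of 0.1 kcal/mol.

Over 115 counted pairs, made of 134 reactions of this class, the median size of a barrier's move is 1.4 kcal/mol, that of a gap's move 0.2 kcal/mol; 0.4 kcal/mol or less holds for eight of ten gaps; of the 83 pairs whose gap is called at M06-2X/def2-TZVP, the order is kept at ωB97M-V/def2-TZVP by 81, turned round by none and too close to call for 2; this pair is among those counted.

Should a further pair of this class come up, the gap at M06-2X/def2-TZVP stands for the gap at ωB97M-V/def2-TZVP, give or take 0.4 kcal/mol in eight cases of ten; the barriers themselves move at least twice as far: 1.4 kcal/mol in the median against 0.2 kcal/mol; these numbers are on the change of level alone, not on how true either level is.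

Here the gap moves by 0.1 kcal/mol and so lies within the 0.4 kcal/mol that eight of ten keep; the pair's order holds: the methyl member has the lower barrier at M06-2X/def2-TZVP and at ωB97M-V/def2-TZVP.

How often such an estimate holds was counted on some computed cases of the class; for further cases it may hold less often.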